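`Br[C:4]([CH:2]=[CH2:8])=[CH2:9].N#C/[CH:5]=[CH:1]/Cl`

Notes to self on what "the barrier" means for this cycloaddition. The bonds that change: C8-C5 forms and C9-C1 forms. In the same step C8-C2 drops to a single bond, C4-C9 drops to a single bond, C5-C1 drops to a single bond, and C2-C4 rises to a double bond.

The partners are the diene `[CH2:8]=[CH:2][C:4](=[CH2:9])Br`, which carries bromine on C4, and the alkene `N#C/[CH:5]=[CH:1]/Cl`, which has the cyano group on C5 and chlorine on C1. The product `N#C[C@H]1CC=C(Br)C[C@@H]1Cl` is a six-membered carbocycle with the cyano group and the chlorine on neighbouring carbons. At the transition state the reacting atoms form a ring of six atoms, and the approach is endo.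

Open questions before any number goes down. How high is the saddle point? From which starting point is that height counted? How does the value move when the same geometries are re-evaluated with other functionals?

Convention for everything below: the level is ωB97M-V/def2-TZVP//B3LYP-D3(BJ)/def2-SVP in the gas phase and the energies are given in electronic energy, unless something else is named; a barrier is counted from the separated molecules. On that convention the calculation gives a 20.7 kcal/mol barrier in electronic energy above the separated molecules at ωB97M-V/def2-TZVP//B3LYP-D3(BJ)/def2-SVP in the gas phase.

Now the starting point of the count. The two molecules form a complex on the way in, and that complex is a zero of its own. Counting from it, the same saddle point shows a 23.0 kcal/mol barrier in electronic energy above the complex of the two partners at ωB97M-V/def2-TZVP//B3LYP-D3(BJ)/def2-SVP in the gas phase. For the level that produced the geometries, counted from the complex of the two partners the barrier in electronic energy at B3LYP-D3(BJ)/def2-SVP in the gas phase is 3.9 kcal/mol higher than counted from the separated molecules. One caution: in a basis of this size each partner borrows the other's basis functions once the two are close, which lowers the complex and the transition state by a few kcal/mol against the separated molecules (basis-set superposition).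

Now the level of theory, with nothing else touched. Side by side: keeping the structures of the saddle point and of the minima on both sides as B3LYP-D3(BJ)/def2-SVP gave them, the barrier in electronic energy above the separated molecules in the gas phase is 14.2 kcal/mol at B3LYP-D3(BJ)/def2-SVP, 20.1 kcal/mol at M06-2X/def2-TZVP, 12.5 kcal/mol at PBE0-D3(BJ)/def2-SVP and 20.7 kcal/mol at ωB97M-V/def2-TZVP. Against the geometry's own level, going from B3LYP-D3(BJ)/def2-SVP to M06-2X/def2-TZVP//B3LYP-D3(BJ)/def2-SVP, in electronic energy in the gas phase, raises the barrier, counted from the separated molecules, by 6.0 kcal/mol. For the other functional in the small basis, going from B3LYP-D3(BJ)/def2-SVP to PBE0-D3(BJ)/def2-SVP//B3LYP-D3(BJ)/def2-SVP, in electronic energy in the gas phase, lowers the barrier, counted from the separated molecules, by 1.6 kcal/mol.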